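`[H]/[N:4]=[NH+:9]/[CH-:1]C.[H][H]`

Two new bonds are needed in this step: C1-Ha forms and N4-Hb forms, while Hb-Ha breaks. The drawn structures set out the bookkeeping. In the reactant `[H]/[N:4]=[NH+:9]/[CH-:1]C`, N9 stands in the middle of a short chain, joined to C1 by a single bond and to N4 by a double bond. C1 bears a methyl group and a formal negative charge, N9 bears a formal positive charge, and C1, N9 and N4 each carry one hydrogen. The second reactant, `[H][H]`, is molecular hydrogen, and it gives up both of its atoms: Ha ends on C1 and Hb ends on N4. The two atoms that receive them are both neighbours of N9. The product `C[CH2:1][NH:9][NH2:4]` carries no formal charge, and C1 and N4 now hold two hydrogens each.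

What lies between these two ends of the step? How high is the saddle point above the separated molecules, and how much does that height depend on the level at which the energy is evaluated?

All the structures come from one level: the saddle point and the minima on both sides were optimised at B3LYP-D3(BJ)/def2-SVP, and each further level is a single point on those same structures. The level is B3LYP-D3(BJ)/def2-SVP in the gas phase and the energies are given in electronic energy, unless something else is named; a barrier is counted from the separated molecules. On that footing the calculation finds a barrier of 16.4 kcal/mol in electronic energy above the separated molecules at B3LYP-D3(BJ)/def2-SVP in the gas phase.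

The first single point leaves the dispersion term out of the energy, and it comes to a barrier of 18.7 kcal/mol in electronic energy above the separated molecules at B3LYP/def2-SVP//B3LYP-D3(BJ)/def2-SVP in the gas phase. At B3LYP-D3(BJ)/def2-SVP, in electronic energy, the D3(BJ) dispersion term lowers the barrier, counted from the separated molecules, by 2.3 kcal/mol.

Two further levels differ from the geometry's own in both method and basis set, and each is taken here on its own, for this one saddle point. Next in line stands a barrier of 22.1 kcal/mol in electronic energy above the separated molecules at M06-2X/def2-TZVP//B3LYP-D3(BJ)/def2-SVP in the gas phase. Going from B3LYP-D3(BJ)/def2-SVP to M06-2X/def2-TZVP//B3LYP-D3(BJ)/def2-SVP, in electronic energy in the gas phase, raises the barrier, counted from the separated molecules, by 5.7 kcal/mol.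

The remaining single point gives a barrier of 19.6 kcal/mol in electronic energy above the separated molecules at ωB97M-V/def2-TZVP//B3LYP-D3(BJ)/def2-SVP in the gas phase. Going from B3LYP-D3(BJ)/def2-SVP to ωB97M-V/def2-TZVP//B3LYP-D3(BJ)/def2-SVP, in electronic energy in the gas phase, raises the barrier, counted from the separated molecules, by 3.2 kcal/mol.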